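The forecaster could see the two structures, the bonds that change, the level of theory and the medium; it could see no number of the calculation. The step as drawn is `C[c:10]1[n:4][cH:1][cH:7][n:5][n:8]1.O=[N+]([O-])/[CH:9]=[CH:3]/C1CC1>>C[C@:10]12[N:4]=[CH:1][C@H:7]([N:5]=[N:8]1)[C@@H:9]([N+](=O)[O-])[C@@H:3]2C1CC1`. As drawn, from left to right, this step is a Diels-Alder reaction of an azine with an alkene. Partner A is `C[c:10]1[n:4][cH:1][cH:7][n:5][n:8]1`, which bears C1, N4, N5, C7, N8 and C10, and partner B is `O=[N+]([O-])/[CH:9]=[CH:3]/C1CC1`, which bears C3 and C9.

Partner A is a six-membered ring of three carbons and three nitrogens. C10 carries the methyl group and sits between N4 and N8, while C7 carries a hydrogen and sits between C1 and N5. In partner B, C9 carries the nitro group and C3 the cyclopropyl group, and a double bond joins the two. Two bonds form, C10-C3 and C7-C9, and they tie C3 and C9 across the ring of partner A. The product is bridged: three bridges link C10 and C7, one through N8 and N5, one through N4 and C1, and one through C3 and C9. As drawn, N8-N5 and N4-C1 rise to double bonds, and C3-C9 drops to a single bond.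

The forecaster reasoned that the ring of partner A would be electron-poor and would prefer an electron-rich alkene. It reasoned that the nitro group would make partner B electron-poor as well, and that the two would pair badly. The barrier above the weakly bound complex should therefore exceed that of the same ring with an electron-rich alkene. The forecaster expected the nitro group to make C3 the electrophilic alkene carbon and to put high orbital amplitude on C9. It reasoned that C10 would be the more electrophilic ring terminus and C7 the more nucleophilic one. These polarities would match C7 with C3, but the forecaster mistakenly took the polar pairing to join C7 to C9, so that bond was expected to be the shorter of the two that form. The forecaster thought the methyl group on C10 and the cyclopropyl group on C3 would hold C10-C3 back. The forecaster pictured one bond fairly advanced and the other only beginning, and it concluded that the transition state would be central.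

The saddle point has a single imaginary frequency of 539i cm-1, and the path runs in one stage. The optimised structure has a C10-C3 distance of 2.19 Å at the transition state. The forecast of 2.60 Å for C10-C3 came out 0.41 Å too long. At the other end of partner B the structure has a C7-C9 distance of 2.03 Å. As for this bond, the forecast of 2.15 Å for C7-C9 came out 0.12 Å too long, which counts as a hit. The path closes with a C10-C3 distance of 1.57 Å at the product end of the path and a C7-C9 distance of 1.54 Å.

The bond orders are of Wiberg's kind, in the IAO basis and the charges are IAO charges, at B3LYP-D3(BJ)/def2-SVP. The saddle point carries C10-C3 with a bond order of 0.37 at the transition state and C7-C9 with a bond order of 0.45. At C10 the ring shows C10-N8 with a bond order of 1.17 and C10-N4 with a bond order of 1.23. At C7 it shows N5-C7 with a bond order of 1.20 and C1-C7 with a bond order of 1.17. Elsewhere in the two partners the structure shows N8-N5 with a bond order of 1.66, N4-C1 with a bond order of 1.64 and C3-C9 with a bond order of 1.36. C10-C3 stands at 40% of its change in bond order, and C7-C9 stands at 47% of its change in bond order. On average the two forming bonds stand at 44% of their change in bond order. The blind forecast that the transition state would be central holds: this is a central transition state.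

Turning to the frontier orbitals of the two partners, the gap from the HOMO of partner B to the LUMO of partner A at B3LYP-D3(BJ)/def2-SVP, 5.5 eV, is larger than the gap from the HOMO of partner A to the LUMO of partner B at B3LYP-D3(BJ)/def2-SVP, 4.1 eV. For the energetics, energies are given in electronic energy at ωB97M-V/def2-TZVP//B3LYP-D3(BJ)/def2-SVP in the gas phase, unless something else is named, and a barrier is counted from the complex of the two partners. The step as a whole carries a -9.4 kcal/mol reaction energy in electronic energy between the minima at the two ends of the path at ωB97M-V/def2-TZVP//B3LYP-D3(BJ)/def2-SVP in the gas phase. Its height comes out as a barrier of 29.6 kcal/mol in electronic energy above the complex of the two partners at ωB97M-V/def2-TZVP//B3LYP-D3(BJ)/def2-SVP in the gas phase. The blind forecast of 27.0 kcal/mol for the barrier in electronic energy above the complex of the two partners at ωB97M-V/def2-TZVP//B3LYP-D3(BJ)/def2-SVP in the gas phase came out 2.6 kcal/mol too low.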